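`[Cl:8][C:4][Cl:2].COC(=O)[C:7]#[C:6]C`

Two bonds have to be made here, C4-C6 and C4-C7, in `[Cl:8][C:4][Cl:2].COC(=O)[C:7]#[C:6]C>>COC(=O)[C:7]1=[C:6](C)[C@@:4]1([Cl:8])[Cl:2]`. No bond has to break outright: C6-C7 is drawn as a triple bond on the left and as a double bond on the right. Now the reactants, as any synthetic chemist reads them. One is dichlorocarbene, a neutral carbon, C4, that carries two chlorines, Cl8 and Cl2, and nothing else. Count its bonds and C4 has two; in the product it has four, so it needs two new neighbours. The other reactant is an alkyne with two different ends: C7 carries the ester group, C6 carries a methyl group, and neither end bears a hydrogen. The two new neighbours of C4 are the two ends of that triple bond. Reading from left to right, C6 and C7 each keep their group and trade one bond of the triple bond for a bond to C4. The product is a cyclopropene, a ring of three carbons, C4, C6 and C7. Within that ring C6-C7 is the double bond, and C4 is the ring carbon that holds both chlorines. Cl8-C4 and C4-Cl2 are drawn as single bonds on both sides. The ester group stands outside the ring, and its carbon-oxygen bonds are drawn alike on the left and the right. Nothing leaves as a by-product: the product holds every atom of both reactants, which is what I like about this kind of reaction when I plan a synthesis. How high is the barrier to closing this ring?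

No structure was relaxed in a solvent: each number there rests on single points at the gas-phase geometries and is set against the gas phase; energies are electronic, at B3LYP-D3(BJ)/def2-SVP, the barrier counted from the complex of the two partners; 0.5 kcal/mol or less counts as about the same. For the carbene adding across the triple bond, the calculation gives a barrier of 2.6 kcal/mol in the gas phase. For acetonitrile, the conductor-like model raises the barrier by 0.2 kcal/mol; SMD lowers it by 0.2 kcal/mol: both count as about the same as in the gas phase. The ester group on C7 and the methyl group on C6 are drawn unchanged on both sides. For toluene, the conductor-like model raises the barrier by 0.1 kcal/mol; SMD lowers it by 0.3 kcal/mol: both count as about the same as in the gas phase. Acetonitrile and toluene leave the barrier about where the other does, 0.1 kcal/mol apart, both in the conductor-like model. The charges are IAO charges. The labelled atoms are the carbene carbon C4, its two chlorines Cl8 and Cl2, and the alkyne carbons C6 and C7; at them C4-C6 and C4-C7 form, and C6-C7 goes from a triple bond to a double bond as drawn. Signs aside, the labelled atoms bear about as much charge at the transition state as at the reactant end of the path. Of every 100 steps computed alike whose labelled atoms bear about as much charge, signs aside, at the transition state, acetonitrile in the conductor-like model lowers the barrier in 51, leaves it about the same in 33 and raises it in 16: this step is one of the 33 with about the same barrier; in SMD acetonitrile leaves this step's barrier about the same.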